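In `CCC[C:2](/[CH:7]=[CH:4]\[CH:11]=[CH:6]/[C:1](C)=[CH2:3])=[CH2:8]>>CCC/[C:2]1=[CH:7]/[CH:4]=[CH:11]\[CH:6]=[C:1](\C)[CH2:3][CH2:8]1`, one new bond has to be made, C3-C8, and the drawing marks no bond as lost outright; everything else is a shift of double bonds. The chain of the reactant runs through C3, C1, C6, C11, C4, C7, C2 and C8, and its double and single bonds alternate along that path. C3 and C8 are the two methylene ends of this chain. C2-C8, C3-C1, C4-C7 and C6-C11 each drop to a single bond. C1-C6, C7-C2 and C11-C4 each rise to a double bond. C1 carries the methyl group and C2 the propyl group. The product contains a ring of eight carbon atoms.

As drawn, from left to right, this step is an 8 pi electrocyclic ring closure of an octatetraene. The barrier is counted from the lowest conformer of the tetraene; the reactant end of the computed path is a coiled form of the chain that lies above that conformer, so the small height over that end is not the barrier of the reaction.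

How high is the saddle point of this step? Which number can be called the barrier once the kind of energy, the method and the medium are allowed to vary? And where does the step lead?

One convention has to be fixed before any height is quoted: unless something else is named, an energy here is an electronic energy at ωB97M-V/def2-TZVP on geometries from B3LYP-D3(BJ)/def2-SVP in the gas phase and a barrier is counted from the reactant at its lowest located minimum. On that footing, the calculation arrives at a barrier that comes to 10.9 kcal/mol above the reactant at its lowest located minimum, in electronic energy at ωB97M-V/def2-TZVP//B3LYP-D3(BJ)/def2-SVP in the gas phase.

What becomes of that figure when the vibrations of the molecule enter? Zero-point energy comes in as the next term and yields a barrier that comes to 10.8 kcal/mol above the reactant at its lowest located minimum, in electronic energy with zero-point energy at ωB97M-V/def2-TZVP//B3LYP-D3(BJ)/def2-SVP in the gas phase. Enthalpy brings a barrier that comes to 10.3 kcal/mol above the reactant at its lowest located minimum, in enthalpy at ωB97M-V/def2-TZVP//B3LYP-D3(BJ)/def2-SVP in the gas phase.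

The free energy of activation is the difference in free energy between the saddle point and the reactant, and it is the quantity that enters a rate expression. In its harmonic form, the computed value is a barrier that comes to 12.1 kcal/mol above the reactant at its lowest located minimum, in free energy (harmonic, 1 atm) at ωB97M-V/def2-TZVP//B3LYP-D3(BJ)/def2-SVP in the gas phase. The treatment of the low modes is the next variable, and it gives a barrier that comes to 11.5 kcal/mol above the reactant at its lowest located minimum, in free energy (low modes after Grimme, 1 atm) at ωB97M-V/def2-TZVP//B3LYP-D3(BJ)/def2-SVP in the gas phase. The standard state closes this series, with a barrier that comes to 12.1 kcal/mol above the reactant at its lowest located minimum, in free energy (harmonic, 1 M) at ωB97M-V/def2-TZVP//B3LYP-D3(BJ)/def2-SVP in the gas phase and a barrier that comes to 11.5 kcal/mol above the reactant at its lowest located minimum, in free energy (low modes after Grimme, 1 M) at ωB97M-V/def2-TZVP//B3LYP-D3(BJ)/def2-SVP in the gas phase.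

How does the height depend on the method? Level after level on the same structures (the saddle point and the minima on both sides, from B3LYP-D3(BJ)/def2-SVP), the barrier in electronic energy above the reactant at its lowest located minimum in the gas phase reads 6.3 kcal/mol at B3LYP-D3(BJ)/def2-SVP, 7.6 kcal/mol at B3LYP-D3(BJ)/def2-TZVP, 5.5 kcal/mol at PBE0-D3(BJ)/def2-SVP, 9.9 kcal/mol at ωB97X-D/6-311+G(d,p) and 10.9 kcal/mol at ωB97M-V/def2-TZVP. Changing the basis set alone, set against B3LYP-D3(BJ)/def2-SVP, B3LYP-D3(BJ)/def2-TZVP//B3LYP-D3(BJ)/def2-SVP raises the barrier, counted from the reactant at its lowest located minimum, by 1.3 kcal/mol; both barriers are in electronic energy in the gas phase. Changing the functional alone, set against B3LYP-D3(BJ)/def2-SVP, PBE0-D3(BJ)/def2-SVP//B3LYP-D3(BJ)/def2-SVP moves the barrier, counted from the reactant at its lowest located minimum, by 0.8 kcal/mol: the two values count as about the same; both barriers are in electronic energy in the gas phase. Changing functional and basis set, set against B3LYP-D3(BJ)/def2-SVP, ωB97X-D/6-311+G(d,p)//B3LYP-D3(BJ)/def2-SVP raises the barrier, counted from the reactant at its lowest located minimum, by 3.6 kcal/mol; both barriers are in electronic energy in the gas phase.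

What does a surrounding medium do to the height? For the first solvent, the barrier, counted from the reactant at its lowest located minimum, moves by 0.2 kcal/mol on the way from the gas phase into a conductor-like polarizable continuum model of toluene, at B3LYP-D3(BJ)/def2-SVP, in electronic energy: the two values count as about the same, and the barrier, counted from the reactant at its lowest located minimum, moves by 0.1 kcal/mol on the way from the gas phase into the SMD (solvation model based on density) continuum model of toluene, at B3LYP-D3(BJ)/def2-SVP, in electronic energy: the two values count as about the same. For the second solvent, the barrier, counted from the reactant at its lowest located minimum, moves by 0.3 kcal/mol on the way from the gas phase into a conductor-like polarizable continuum model of acetonitrile, at B3LYP-D3(BJ)/def2-SVP, in electronic energy: the two values count as about the same, and the barrier, counted from the reactant at its lowest located minimum, moves by 0.0 kcal/mol on the way from the gas phase into the SMD (solvation model based on density) continuum model of acetonitrile, at B3LYP-D3(BJ)/def2-SVP, in electronic energy: the two values count as about the same.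

The step shows a reaction energy of -23.0 kcal/mol between the minima at the two ends of the path, in electronic energy at B3LYP-D3(BJ)/def2-SVP in the gas phase. It also shows a reaction energy of -25.3 kcal/mol between the minima at the two ends of the path, in electronic energy at ωB97M-V/def2-TZVP//B3LYP-D3(BJ)/def2-SVP in the gas phase.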